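Student: In this reaction, what sits at the reacting atoms, and which bonds change between them?

Tutor: Start with the drawing: `CC(C)/[CH:8]=[S+:5]/[O-:1].CCOC(=O)C[C:6]#[CH:2]>>CCOC(=O)C[C:6]1=[CH:2][C@@H:8](C(C)C)[S:5][O:1]1`. C8 carries an isopropyl group and one hydrogen, C2 carries one hydrogen, and C6 carries a methylene group that leads on to an ethyl ester. The step drawn here, read from left to right, is a 1,3-dipolar cycloaddition of a sulfine (a thiocarbonyl oxide) to an alkyne. This sulfine has two forms, and this step starts from the one with the larger group on carbon across from the oxygen; its barrier and reaction energy count from that form alone. The sulfine `CC(C)/[CH:8]=[S+:5]/[O-:1]` has C8 doubly bonded to S5, and S5 singly bonded to O1, with the formal positive charge on S5 and the formal negative charge on O1. The alkyne `[CH:2]#[C:6]CC(=O)OCC` has its triple bond between C2 and C6, at the end of the chain. Two bonds form: C8-C2 joins the sulfine carbon to the end carbon of the alkyne, and O1-C6 joins the sulfine oxygen to the inner alkyne carbon. C8-S5 drops to a single bond, and C2-C6 is a double bond in the product. The product `CCOC(=O)C[C:6]1=[CH:2][C@@H:8](C(C)C)[S:5][O:1]1` is a ring that runs O1, S5, C8, C2, C6, with no formal charge on S5 or O1, and C8 is drawn as a stereocentre.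

One level serves throughout, B3LYP-D3(BJ)/def2-SVP, and the energies are electronic; every structure stays as optimised in the gas phase; a solvent model changes the energy alone; each barrier stands above the separated molecules. For this step the calculation gives a barrier of 7.2 kcal/mol in the gas phase and of 9.1 kcal/mol in a conductor-like polarizable continuum model of toluene; that makes a shift of +1.9 kcal/mol. Taking the 695 counted steps of the class together, eight of ten shifts lie from +0.9 kcal/mol to +2.3 kcal/mol, around a median of +1.7 kcal/mol; this step is one of the counted; it lies within that span. For a further step that belongs to this class, its barrier in the gas phase plus 1.7 kcal/mol stands for the one in the conductor-like model of toluene, the margin being 0.8 kcal/mol (so far does the span reach from its median); the margin is on the shift alone, not on how true the continuum model is. Worked through for this step, 7.2 kcal/mol plus 1.7 kcal/mol equals 8.9 kcal/mol; the barrier computed in the conductor-like model of toluene is 9.1 kcal/mol; the gap, 0.2 kcal/mol, lies inside the margin; without the 1.7 kcal/mol of the rule the gap is 1.9 kcal/mol. A basis as small as def2-SVP describes oxidised sulfur poorly. This step's gas-phase barrier is better taken from ωB97M-V/def2-TZVP, which on the same geometries gives 18.9 kcal/mol.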